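Methoxy member: `[CH:3]#[N+:6][NH-:9].CO/[CH:5]=[CH:2]\C>>CO[C@H:5]1[NH:9][N:6]=[CH:3][C@H:2]1C`. Cyano member: `[CH:3]#[N+:6][NH-:9].C/[CH:2]=[CH:5]\C#N>>C[C@H:2]1[CH:3]=[N:6][NH:9][C@H:5]1C#N`.

Taken from left to right as drawn, the one reaction is a 1,3-dipolar cycloaddition of a nitrile imine to an alkene and so is the other.

Same in both members: on the left stand two molecules, the nitrile imine and an alkene. The nitrile imine has C3 triple-bonded to N6, a positive charge on N6, and a negative charge on N9, which carries one hydrogen. The alkene has a double bond between C2 and C5, with a methyl group on C2. On the right stands one neutral five-membered ring, running C2, C3, N6, N9, C5. New on the right: C3-C2 and N9-C5. No connection between atoms is gone, but C3-N6 is a double bond there and C2-C5 a single bond. The one changed group is on C5: a methoxy group, attached through oxygen, in the methoxy member, and a cyano group, attached through carbon, in the cyano member. On both sides of each reaction it stands directly on C5, an atom whose bonds change.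

What is compared throughout is the electronic reaction energy at B3LYP-D3(BJ)/def2-SVP; reaction energies are ranked with their signs, the more negative being the lower, and not ranked at 1.0 kcal/mol or less apart; reactants and products keep their gas-phase structures, and the solvent model is applied to these in a single-point calculation; right-hand side less left-hand side, taken between the separate, relaxed molecules of the two sides: that is either member's reaction energy.

Taken in the gas phase, the reaction energy is -64.0 kcal/mol in the methoxy member's case and -56.2 kcal/mol in the cyano member's: a difference of 7.8 kcal/mol, and the methoxy member lies lower.

In a conductor-like polarizable continuum model of toluene, -63.3 kcal/mol is computed as the reaction energy of the methoxy member, -55.3 kcal/mol as that of the cyano member, so that the methoxy member lies 8.0 kcal/mol lower.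

Run the cyano member's reaction forwards and the methoxy member's backwards, on paper: the energy of that exchange is the cyano member's reaction energy less the methoxy member's.

Putting the conductor-like model of toluene in place of the gas phase shifts the methoxy member's reaction energy by +0.7 kcal/mol and the cyano member's by +0.9 kcal/mol: the difference goes from +7.8 kcal/mol to +8.0 kcal/mol, a change of 0.2 kcal/mol.

The count for this class covers 149 pairs built from 178 reactions: signs aside, the median is 0.7 kcal/mol for a reaction energy's shift and 0.4 kcal/mol for a difference's change, and 0.6 kcal/mol bounds the change in eight pairs out of ten; a lower member can be named in the gas phase in 101 pairs: in the conductor-like model of toluene the same member is lower in 92, the other in none, and the call is too close in 9; this pair is part of that count.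

Given a further pair from this class, the difference in the gas phase is kept as the estimate in the conductor-like model of toluene, with 0.6 kcal/mol either way covering eight cases out of ten; in 92 of the 101 ranked pairs the lower member stays the same; single reaction energies are shifted more, but less than twice as much: 0.7 kcal/mol against 0.4 kcal/mol in the median; agreement between the two settings is counted; the accuracy of the continuum model is a separate matter.

This pair: a change of 0.2 kcal/mol in the difference, within the 0.6 kcal/mol that covers eight pairs in ten; and the methoxy member keeps the lower reaction energy from the gas phase to the conductor-like model of toluene.

How often such an estimate holds was counted on some computed cases of the class; for further cases it may hold less often.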